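Bonds to make and bonds that give way, in `CCC(=O)[N-:2][N+:1](C)=[CH2:8].N#CC[C:7]#[CH:5]>>CCC(=O)[N:2]1[N:1](C)[CH2:8][C:7](CC#N)=[CH:5]1`: C8-C7 and N2-C5 form, and nothing is cut outright. The step drawn here, read from left to right, is a 1,3-dipolar cycloaddition of an azomethine imine to an alkyne. The azomethine imine `[CH2:8]=[N+:1](C)[N-:2]C(=O)CC` has C8, N1 and N2 as its three-atom unit. C8 is a methylene end, doubly bonded to N1. N1 carries the formal positive charge and a methyl group. N2 carries the formal negative charge and a propanoyl group, attached through its carbonyl carbon. The alkyne `[CH:5]#[C:7]CC#N` is terminal: C5 bears one hydrogen, and C7 bears a cyanomethyl group, a methylene link between the triple bond and the cyano group. C8-C7 joins the methylene end to the substituted alkyne carbon, and N2-C5 joins the acylated nitrogen to the terminal one. C8-N1 drops to a single bond, and C7-C5 drops to a double bond. New in the product `CCC(=O)[N:2]1[CH:5]=[C:7](CC#N)[CH2:8][N:1]1C` is a five-membered ring holding both nitrogens, with the formal charges gone; C7 and C5 are its alkene carbons, and C8 is its methylene. Gas phase, electronic energies, barriers from the separated molecules; the geometries come from B3LYP-D3(BJ)/def2-SVP. Between B3LYP-D3(BJ)/def2-SVP and ωB97M-V/def2-TZVP this step's barrier moves by +5.0 kcal/mol: from 6.8 kcal/mol to 11.8 kcal/mol. Of its class 392 steps are computed alike: for them that move has a median of +5.2 kcal/mol, and eight of ten lie between +4.0 kcal/mol and +6.7 kcal/mol: this step lies inside that span. For a next step computed alike expect the barrier at ωB97M-V/def2-TZVP within 1.5 kcal/mol of its barrier at B3LYP-D3(BJ)/def2-SVP plus the class's median: of the steps counted, eight of ten or more bear that out. With nothing added this step's barrier at B3LYP-D3(BJ)/def2-SVP lies 5.0 kcal/mol from the one at ωB97M-V/def2-TZVP; the class's median brings it to 12.0 kcal/mol, which is 0.2 kcal/mol off: within the allowance. This step is one of the 392 steps counted.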